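`FC(F)[C:5]#[N+:3][S-:6].C[C:4](C)=[CH:8]c1ncco1>>C[C:4]1(C)[S:6][N:3]=[C:5](C(F)F)[C@H:8]1c1ncco1`

`[CH:5]#[N+:3][S-:6].C[C:4](C)=[CH:8]c1ncco1>>C[C:4]1(C)[S:6][N:3]=[CH:5][C@@H:8]1c1ncco1`

The two reactions shown share their class: either one, taken from left to right as drawn, is a 1,3-dipolar cycloaddition of a nitrile sulfide to an alkene.

Both the difluoromethyl member and the hydrogen member have the same alkene on the left-hand side: C4 bears two methyl groups and is double-bonded to C8, and C8 bears an oxazole ring, attached through the ring carbon between oxygen and nitrogen. Beside this alkene stands, in each member, a nitrile sulfide, a chain of S6, N3 and C5 drawn with a positive formal charge on N3 and a negative one on S6. The right-hand side of each member is one molecule. That molecule holds a five-membered ring of one sulfur, one nitrogen and three carbons. Two bonds form in both members: C5-C8 and S6-C4. No pair of atoms bonded on the left-hand side is parted on the right-hand side. C8-C4 drops to a single bond. C5-N3 is drawn triple on the left-hand side and double on the right-hand side, and the formal charges on N3 and S6 are gone. The one group that is changed stands on C5: the difluoromethyl member has a difluoromethyl group there, bonded through its carbon, and the hydrogen member has a hydrogen atom. On the left-hand side, C5 is the end of the chain; on the right-hand side, it is the ring carbon between N3 and C8. On each side the group stands directly on an atom whose bonds change.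

Neither kind of energy has structures of its own: structures and harmonic frequencies are those of B3LYP-D3(BJ)/def2-SVP; the reaction energies compared come from the single level B3LYP-D3(BJ)/def2-SVP, for the gas phase; one definition serves both members: right-hand side less left-hand side, taken between the separate, relaxed molecules of the two sides; lower means more negative or less positive, and a lower member is named only where the two differ by more than 1.0 kcal/mol; each free energy is that of ideal gases at 1 atm and 298.15 K; a product that is one molecule has less free motion than the two reactants had, and only the free energy counts that loss of entropy.

In electronic energy the difluoromethyl member shows a reaction energy of -45.9 kcal/mol, the hydrogen member one of -39.9 kcal/mol; the difference comes to 6.0 kcal/mol, and the lower value belongs to the difluoromethyl member.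

The reaction energies in free energy are -27.6 kcal/mol (the difluoromethyl member) and -23.2 kcal/mol (the hydrogen member); the two differ by 4.4 kcal/mol, with the difluoromethyl member the lower.

The difference, the hydrogen member's reaction energy less the difluoromethyl member's, is itself a reaction energy: that of a formal exchange, the hydrogen member's reaction run forwards and the difluoromethyl member's run backwards.

The shifts from electronic energy to free energy are +18.3 kcal/mol (the difluoromethyl member) and +16.7 kcal/mol (the hydrogen member): the difference goes from +6.0 kcal/mol to +4.4 kcal/mol, a change of 1.6 kcal/mol.

Within the class (1,131 counted pairs from 621 reactions), a pair's difference changes by a median of 0.7 kcal/mol, against 17.4 kcal/mol for a reaction energy alone, both as sizes; in eight pairs out of ten the change is 1.4 kcal/mol or less; a lower member is named in electronic energy in 879 pairs; in free energy that member stays lower in 802, gives way in none, and the call is too close in 77; that count includes this pair.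

On a further pair from this class, the difference in electronic energy serves as the estimate in free energy, to within 1.4 kcal/mol eight times out of ten; the ranking is kept in 802 of 879 ranked pairs; one reaction energy alone shifts by 17.4 kcal/mol in the median, at least double the 0.7 kcal/mol of a difference; whether the harmonic treatment is right in itself, these counts do not say.

The rule, applied to this pair, misses by 1.6 kcal/mol, outside the 1.4 kcal/mol allowed; in electronic energy as in free energy, the lower reaction energy belongs to the difluoromethyl member.

How often such an estimate holds was counted on some computed cases of the class; for further cases it may hold less often.

B3LYP-D3(BJ)/def2-SVP puts the electronic reaction energies too high: on the same geometries ωB97M-V/def2-TZVP gives -55.8 kcal/mol for the difluoromethyl member and -49.1 kcal/mol for the hydrogen member.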